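`COC(=O)C[C:3]#[N+:2][S-:8].CS[CH:5]=[CH2:6]>>COC(=O)C[C:3]1=[N:2][S:8][CH2:6][C@@H:5]1SC`

`Fc1ccccc1[C:3]#[N+:2][S-:8].CS[CH:5]=[CH2:6]>>CS[C@@H:5]1[C:3](c2ccccc2F)=[N:2][S:8][CH2:6]1`

Each of the two reactions drawn here, read from left to right, is a 1,3-dipolar cycloaddition of a nitrile sulfide to an alkene.

A single group separates the two drawings: the substituent on C3 of the nitrile sulfide. In the (methoxycarbonyl)methyl member, C3 carries a methylene carbon, and that methylene carries a methyl ester. In the 2-fluorophenyl member, C3 carries a benzene ring directly, with a fluorine on the ring carbon next to the point of attachment. Each group stands on an atom that gains a bond. The rest of the drawing is common to both members. The nitrile sulfide is a three-atom chain: C3 is triple-bonded to N2, which bears a positive formal charge, and N2 is bonded to S8, which bears a negative one. The alkene partner has a methylthio group on C5, and C6 is its terminal methylene carbon. Two bonds form, C3-C5 and S8-C6, and no bond breaks. C5-C6 drops to a single bond, and C3-N2 is drawn as a double bond in the product. Each product is a neutral five-membered ring holding one sulfur, one nitrogen and three carbons. The methylthio group sits on C5, beside C3, and the varied group sits on C3, outside the ring.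

Each structure is the one optimised in the gas phase, with the solvent model added by a single-point calculation; the numbers compared are electronic energies at B3LYP-D3(BJ)/def2-SVP; gaps of 1.0 kcal/mol or less are left uncalled; both members' barriers are counted from the separated molecules.

The (methoxycarbonyl)methyl member's barrier stands at 3.4 kcal/mol and the 2-fluorophenyl member's at 6.1 kcal/mol in the gas phase; the (methoxycarbonyl)methyl member's is the lower by 2.7 kcal/mol.

For the (methoxycarbonyl)methyl member the barrier in a conductor-like polarizable continuum model of toluene is 5.8 kcal/mol, for the 2-fluorophenyl member it is 8.0 kcal/mol: the two lie 2.2 kcal/mol apart, and the (methoxycarbonyl)methyl member has the lower barrier.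

The change from the gas phase to the conductor-like model of toluene moves the (methoxycarbonyl)methyl member's barrier by +2.4 kcal/mol and the 2-fluorophenyl member's by +1.9 kcal/mol; the 2-fluorophenyl member's barrier less the (methoxycarbonyl)methyl member's makes a gap of +2.7 kcal/mol before the change and of +2.2 kcal/mol after, a move of 0.5 kcal/mol.

Among 522 counted pairs that 364 reactions of the class form, the same change of medium moves a barrier by 1.5 kcal/mol in the median and a pair's gap by 0.3 kcal/mol, sizes without sign; eight of ten gaps move by 0.6 kcal/mol or less; counted over the 284 pairs whose gap is called in the gas phase: the same order in the conductor-like model of toluene in 258, the other order in none, too close to call in 26; this pair is one of those counted.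

For a further pair of this class, take the gap in the gas phase as the estimate of the gap in the conductor-like model of toluene, usually to within 0.6 kcal/mol; the barriers themselves move at least twice as far: 1.5 kcal/mol in the median against 0.3 kcal/mol; these numbers leave aside how near the continuum model comes to the truth.

This pair's own move of the gap, 0.5 kcal/mol, lies within the 0.6 kcal/mol that covers eight cases of ten; and the order stands: the lower barrier is the (methoxycarbonyl)methyl member's in the gas phase and in the conductor-like model of toluene.

How often such an estimate holds was counted on some computed cases of the class; for further cases it may hold less often.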